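`O=[C:7]1[CH2:6][C@:2](c2ccccc2)(c2ccccc2Cl)[O:1]1`

Two aryl groups sit on C2 of the reactant, a phenyl ring and an ortho-chlorophenyl ring, and C2 is bonded as well to the methylene carbon C6 and the ring oxygen O1. The reaction as drawn is `O=[C:7]1[CH2:6][C@:2](c2ccccc2)(c2ccccc2Cl)[O:1]1>>O=[C:7]=[O:1].Clc1ccccc1[C:2](c1ccccc1)=[CH2:6]`. As drawn, from left to right, this step is a loss of carbon dioxide from a beta-lactone ([2+2] cycloreversion to an alkene). The reactant is one molecule with a single four-membered lactone ring, closed by C2, C6, C7 and O1. C2 is a quaternary stereocentre with its configuration drawn: it bears O1, C6 and the two aryl rings. In the chlorinated ring, the chlorine stands on the carbon adjacent to the ring carbon bonded to C2. C6 carries two hydrogens and links C2 to C7. C7 is the carbonyl carbon of the lactone: it bears a doubly bonded exocyclic oxygen and has single bonds to O1 and C6. O1 has single bonds to C2 and C7. Two bonds break in this step, C6-C7 and C2-O1, and the four-membered ring opens into two separate molecules. C6-C2 rises to a double bond, and O1-C7 rises to a double bond. The aryl rings, the chlorine and the two hydrogens on C6 stand outside the list of bonds that change. One product is carbon dioxide, `O=[C:7]=[O:1]`, in which C7 bears two doubly bonded oxygens, O1 and the exocyclic oxygen of the lactone. The other is the alkene `[CH2:6]=[C:2](c1ccccc1)c1ccccc1Cl`, in which C2 bears the two aryl rings and C6 is a terminal methylene group. Gas phase, electronic energies, barriers from the reactant at its lowest located minimum; the geometries come from B3LYP-D3(BJ)/def2-SVP. At B3LYP-D3(BJ)/def2-SVP this step's barrier is 30.9 kcal/mol, at B3LYP-D3(BJ)/def2-TZVP 26.7 kcal/mol: a move by -4.2 kcal/mol. In its class, 167 steps computed alike, the same change comes to -3.1 kcal/mol in the median and to between -3.9 kcal/mol and -2.3 kcal/mol in eight of ten: this step lies under the lower end of that span. A next step of this class computed alike: its barrier at B3LYP-D3(BJ)/def2-SVP plus the class's median, give or take 0.8 kcal/mol, is what to expect at B3LYP-D3(BJ)/def2-TZVP: it held in eight of ten or more of these steps. For this step the sum is 27.8 kcal/mol and the barrier at B3LYP-D3(BJ)/def2-TZVP 26.7 kcal/mol: 1.1 kcal/mol apart, outside the allowance; with nothing added the two barriers lie 4.2 kcal/mol apart; this step is one of the 167 steps counted. With the geometries unchanged, a better level, ωB97M-V/def2-TZVP, gives this step a barrier of 38.3 kcal/mol.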